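Which bonds have to be made and broken in `CO[B:5](OC)[C@@H:2]1[CH:6]=[CH:9][CH:3]=[C:7]1C1OCCO1>>CO[B:5](OC)[C@:7]1(C2OCCO2)[CH:2]=[CH:6][CH:9]=[CH:3]1`? B5-C7 has to form, and B5-C2 has to break. As drawn, from left to right, this step is a [1,5]-sigmatropic shift of a boryl group around a cyclopentadiene ring.

What is the reactant, `CO[B:5](OC)[C@@H:2]1[CH:6]=[CH:9][CH:3]=[C:7]1C1OCCO1`, as drawn? It is a five-membered carbon ring of C2, C6, C9, C3 and C7, with one double bond between C6 and C9 and another between C3 and C7. C2 is the one saturated ring carbon. What does it carry? It bears one hydrogen and the boron atom B5, and B5 in turn holds two methoxy groups. C7, its ring neighbour, bears no hydrogen: its substituent is a dioxolane ring, joined through the carbon that stands between that ring's two oxygens. C3, C9 and C6 each carry one hydrogen.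

What happens to the double bonds of the ring? C2-C6 rises to a double bond, and C3-C9 rises to a double bond. C7-C3 drops to a single bond, and C9-C6 drops to a single bond. And what is new in the product, `CO[B:5](OC)[C:7]1(C2OCCO2)[CH:2]=[CH:6][CH:9]=[CH:3]1`? C7 is now the saturated ring carbon, and you find on it both B5, with its two methoxy groups, and the dioxolane ring. C2 has lost the boron and is now a doubly bonded ring carbon bearing one hydrogen.

Electronic energies in the gas phase, barriers from the reactant at its lowest located minimum; both levels on geometries from B3LYP-D3(BJ)/def2-SVP. From B3LYP-D3(BJ)/def2-SVP to ωB97M-V/def2-TZVP this step's barrier goes from 23.2 kcal/mol to 21.7 kcal/mol: by -1.5 kcal/mol. Eight of ten of the 61 steps of its class computed alike show a move between -2.2 kcal/mol and -0.4 kcal/mol, with a median of -1.1 kcal/mol: this step lies inside that span. For a next step of this class computed alike: add the class's median to the barrier at B3LYP-D3(BJ)/def2-SVP and allow for 1.1 kcal/mol: in eight of ten or more of these steps the sum lay that near the barrier at ωB97M-V/def2-TZVP. For this step the sum of 23.2 kcal/mol and the median is 22.1 kcal/mol; the barrier at ωB97M-V/def2-TZVP is 21.7 kcal/mol, 0.4 kcal/mol away, within the allowance; without the median the distance is 1.5 kcal/mol. This step is one of the 61 steps counted.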